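Note to self on this one: read the structures before touching any number. In `CO[C:4](C)=[C:6]=O`, C4 carries a methoxy group and a methyl group and is double-bonded to C6, and C6 is in turn double-bonded to its own oxygen, so this molecule is a ketene. In `CCOC[CH:3]=[O:5]`, C3 is the aldehyde carbon: it carries one hydrogen and the ethoxymethyl chain, and it is double-bonded to O5.

Two bonds form, C4-C3 and C6-O5. C4-C6 drops to a single bond, and C3-O5 drops to a single bond. The product `CCOC[C@@H:3]1[O:5][C:6](=O)[C@@:4]1(C)OC` holds a four-membered ring of three carbons and one oxygen, with a carbonyl group on one of the ring carbons. C3 and C4 keep their groups, and both are drawn as stereocentres in the product.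

The saddle point of this step and the minima on both sides were optimised at B3LYP-D3(BJ)/def2-SVP in the gas phase. The levels B3LYP-D3(BJ)/6-31G(d) and M06-2X/6-31G(d) are single points on those structures. For this saddle point I want the numbers level by level. What does each single point do to the barrier? How high is the barrier at each level? And what becomes of the reaction energy? The level is B3LYP-D3(BJ)/def2-SVP in the gas phase and the energies are given in electronic energy, unless something else is named; a barrier is counted from the separated molecules.

Shifts come before heights. Taking the change of basis set on its own, going from B3LYP-D3(BJ)/def2-SVP to B3LYP-D3(BJ)/6-31G(d)//B3LYP-D3(BJ)/def2-SVP, in electronic energy in the gas phase, moves the barrier, counted from the separated molecules, by 1.0 kcal/mol, which counts as about the same. Changing functional and basis set in one move, going from B3LYP-D3(BJ)/def2-SVP to M06-2X/6-31G(d)//B3LYP-D3(BJ)/def2-SVP, in electronic energy in the gas phase, raises the barrier, counted from the separated molecules, by 3.4 kcal/mol.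

Now the heights themselves: keeping the structures of the saddle point and of the minima on both sides as B3LYP-D3(BJ)/def2-SVP gave them, the barrier in electronic energy above the separated molecules in the gas phase is 9.8 kcal/mol at B3LYP-D3(BJ)/def2-SVP, 8.9 kcal/mol at B3LYP-D3(BJ)/6-31G(d) and 13.3 kcal/mol at M06-2X/6-31G(d).

Now the reaction energies, taken in the same order of levels. The step starts with a reaction energy of -44.0 kcal/mol in electronic energy between the separate, relaxed molecules of the two sides at B3LYP-D3(BJ)/def2-SVP in the gas phase. Next in line comes a reaction energy of -44.1 kcal/mol in electronic energy between the separate, relaxed molecules of the two sides at B3LYP-D3(BJ)/6-31G(d)//B3LYP-D3(BJ)/def2-SVP in the gas phase. The last entry in my notes is a reaction energy of -48.7 kcal/mol in electronic energy between the separate, relaxed molecules of the two sides at M06-2X/6-31G(d)//B3LYP-D3(BJ)/def2-SVP in the gas phase.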